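`CC[B:6](CC)[CH2:5]/[CH:2]=[CH:1]/Cl>>CC[B:6](CC)[C@H:1](Cl)[CH:2]=[CH2:5]`

`CC[B:6](CC)[CH2:5]/[CH:2]=[CH:1]/c1ccco1>>CC[B:6](CC)[C@H:1](c1ccco1)[CH:2]=[CH2:5]`

Each of the two reactions drawn here, read from left to right, is a 1,3-borotropic shift of an allylboron compound.

A single group separates the two structures: the chloro member has a chlorine atom on C1, and the 2-furyl member has a furan ring on C1, attached through the ring carbon next to the ring oxygen. This ring has five members, four carbons and one oxygen. Each reactant is a triorganoborane in which the boron atom B6 bears two ethyl groups and the methylene carbon C5. C5 is joined to C2, and C2 is joined to C1 by a double bond. In both members the boron moves from one end of this three-carbon chain to the other: B6-C1 forms and B6-C5 breaks. In the same step C2-C1 drops to a single bond and C5-C2 rises to a double bond. The changed group stands directly on C1, an atom of the new bond to boron. Each product is an isomer of its reactant. In it, C1 carries B6, one hydrogen, the changed group and C2, while C2 and C5 make up a vinyl group with C5 as its terminal methylene. C1 is a stereocentre in each product. The two ethyl groups stay on B6.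

Gaps of 1.0 kcal/mol or less are left uncalled; one set of geometries, from B3LYP-D3(BJ)/def2-SVP, serves both levels; every barrier below is an electronic energy in the gas phase; the zero of both barriers is the reactant at its lowest located minimum.

At B3LYP/def2-SVP the calculation gives 18.2 kcal/mol for the chloro member and 19.4 kcal/mol for the 2-furyl member; between the two lies a gap of 1.2 kcal/mol, the chloro member being the lower.

For the chloro member the barrier at B3LYP-D3(BJ)/def2-SVP is 15.1 kcal/mol, for the 2-furyl member it is 15.2 kcal/mol; the gap, 0.1 kcal/mol, is too close to call.

The change from B3LYP/def2-SVP to B3LYP-D3(BJ)/def2-SVP moves the chloro member's barrier by -3.1 kcal/mol and the 2-furyl member's by -4.2 kcal/mol; taken as the 2-furyl member's barrier less the chloro member's, the gap is +1.2 kcal/mol at B3LYP/def2-SVP and +0.1 kcal/mol at B3LYP-D3(BJ)/def2-SVP, a move of 1.1 kcal/mol.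

Over 90 counted pairs, made of 91 reactions of this class, barriers move by 2.5 kcal/mol in the median, gaps by 0.8 kcal/mol, each taken without its sign; in eight of ten pairs the gap moves by 1.1 kcal/mol at most; 57 of the pairs have a gap that is called at B3LYP/def2-SVP: at B3LYP-D3(BJ)/def2-SVP the order is kept in 52 of these, turned round in none and too close to call in 5; the count holds this pair too.

With a further pair of the class in view, the gap at B3LYP-D3(BJ)/def2-SVP is estimated as the gap at B3LYP/def2-SVP, plus or minus 1.1 kcal/mol in eight cases of ten; the barriers themselves move at least twice as far: 2.5 kcal/mol in the median against 0.8 kcal/mol; what is counted is how the change of level carries through a pair, not the error of either level.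

With 1.1 kcal/mol, the move of this pair's gap lies within the 1.1 kcal/mol that eight of ten keep; the order of the two is called at B3LYP/def2-SVP and too close to call at B3LYP-D3(BJ)/def2-SVP.

How often such an estimate holds was counted on some computed cases of the class; for further cases it may hold less often.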